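Question: diazoethane and methylcyclopropene can join in four ways, so which bonds does each way make, and how do the four barriers compare?

Start with the structures as drawn. The dipole `C[CH:4]=[N+:1]=[N-:6]` carries a methyl group and one hydrogen on C4, the central nitrogen N1 bears the formal positive charge, and the terminal nitrogen N6 bears the negative one. The ring partner `C[C:8]1=[CH:5]C1` is a three-membered ring whose double bond joins C8, which carries a methyl group, to C5, which carries a hydrogen; the third ring atom is a methylene. In every path two bonds form, one from C4 and one from N6, and the product is a five-membered ring with a nitrogen-nitrogen double bond fused to a cyclopropane.

The fork has two levels. In path 2 and path 1 the new bonds are C4-C8 and N6-C5, which puts the two methyl-bearing carbons next to each other in the product. In path 3 and path 4 the new bonds are C4-C5 and N6-C8. Within each pair the products differ only in the configuration at C4 relative to the ring-fusion carbons: path 2 gives `C[C@@H]1N=N[C@H]2C[C@@]12C`, path 1 gives `C[C@H]1N=N[C@H]2C[C@]21C`, path 3 gives `C[C@@H]1N=N[C@@]2(C)C[C@@H]12` and path 4 gives `C[C@@H]1N=N[C@]2(C)C[C@H]12`.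

The forecaster reasoned that the diazo carbon is the nucleophilic end of the dipole and should bond to the hydrogen-bearing ring carbon. It reasoned further that joining the two methyl-bearing carbons would press one methyl group against the other, so that path 3 and path 4 should lie below path 2 and path 1. Within each pair, the forecaster expected a small penalty wherever the methyl group on C4 would end up on the side of the ring methylene. The forecaster judged that this would place path 4 above path 3 and path 1 above path 2, and it thought that the regiochemical effect should outweigh the facial one.

Before any energy, the convention: what follows is electronic energy at ωB97M-V/def2-TZVP on geometries from B3LYP-D3(BJ)/def2-SVP in the gas phase wherever nothing else is named, with each barrier counted from the separated molecules. On the ranking of the four barriers, the blind forecast that the barriers would rise in the order path 3, path 4, path 2 and path 1 stays open: the calculation does not settle it: in rising order of the barrier in electronic energy above the separated molecules at ωB97M-V/def2-TZVP//B3LYP-D3(BJ)/def2-SVP in the gas phase: path 3, 9.6 kcal/mol, and path 4, 9.6 kcal/mol, and path 1, 10.2 kcal/mol, and path 2, 10.4 kcal/mol, about the same.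

Now follow each path to its saddle point, where the reacting atoms form a ring of five atoms. On how far a bond has come, the bond orders are of Wiberg's kind, in the IAO basis, at B3LYP-D3(BJ)/def2-SVP. The optimised structure has C4-C8 at 2.33 Å and N6-C5 at 2.38 Å at the transition state of path 2. There C4-C8 stands at 27% of its change in bond order, and N6-C5 stands at 22% of its change in bond order. In the calculation, C4-C8 and N6-C5 are about equally far along at the transition state of path 2. Its partner of the same regiochemistry shows C4-C8 at 2.31 Å and N6-C5 at 2.41 Å at the transition state of path 1. With the other regiochemistry one finds C4-C5 at 2.31 Å and N6-C8 at 2.43 Å at the transition state of path 3. The fourth saddle point has C4-C5 at 2.32 Å and N6-C8 at 2.42 Å at the transition state of path 4. As to position along the way, the transition state is early in all four paths.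

Next the spread of the barriers: the four values span a range of 0.8 kcal/mol between the lowest and the highest value of the barrier in electronic energy above the separated molecules at ωB97M-V/def2-TZVP//B3LYP-D3(BJ)/def2-SVP in the gas phase in the series. For the pair that bonds C4 to C5, the barrier in electronic energy above the separated molecules at ωB97M-V/def2-TZVP//B3LYP-D3(BJ)/def2-SVP in the gas phase of path 4 and that of path 3 lie 0.0 kcal/mol apart, which counts as about the same. The reaction energies come out as follows, in rising order of the reaction energy in electronic energy between the separate, relaxed molecules of the two sides at ωB97M-V/def2-TZVP//B3LYP-D3(BJ)/def2-SVP in the gas phase: path 3, -66.6 kcal/mol, and path 4, -65.7 kcal/mol, about the same; path 2, -64.5 kcal/mol, and path 1, -64.4 kcal/mol, about the same. The verdict for the answer: path 4 and path 3 lie too close to name a winner.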